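We have the same two molecules on the board for both paths, `[N-:1]=[N+:6]=[O:2]` and `CC(=O)OC[CH:5]=[C:7](C)C`, and what differs is which end of the three-atom chain meets which alkene carbon. Let us read the labels slowly. The chain runs N1, N6, O2, with the formal positive charge on N6 in the middle and the formal negative charge on N1 at the end. In the alkene, C5 and C7 share the double bond. C5 carries one hydrogen and the methylene that leads to the ester group. C7 carries two methyl groups, and it is the methyl-bearing carbon that gives both paths their names.

Now the fork. On the methyl-bearing carbon at oxygen path, O2-C7 forms and N1-C5 forms: `[N-:1]=[N+:6]=[O:2].CC(=O)OC[CH:5]=[C:7](C)C>>CC(=O)OC[C@H:5]1[N:1]=[N:6][O:2][C:7]1(C)C`. On the methyl-bearing carbon at nitrogen path the pairing is swapped, and O2-C5 forms and N1-C7 forms: `[N-:1]=[N+:6]=[O:2].CC(=O)OC[CH:5]=[C:7](C)C>>CC(=O)OC[C@@H:5]1[O:2][N:6]=[N:1][C:7]1(C)C`. Each path makes two new bonds, and each drawn product, `CC(=O)OC[C@H:5]1[N:1]=[N:6][O:2][C:7]1(C)C` and `CC(=O)OC[C@@H:5]1[O:2][N:6]=[N:1][C:7]1(C)C`, has a five-membered ring containing C5, C7, N1, N6 and O2. On both paths O2-N6 drops to a single bond, and C5-C7 drops to a single bond.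

We need one measure for the bonds on the board: by bond order is meant the Wiberg bond order in the IAO basis, at B3LYP-D3(BJ)/def2-SVP. Then three questions stand open. How far has each new bond come at the transition state? How high is each barrier? And where along its path does each transition state sit?

At each saddle point the reacting atoms form a ring of five atoms. We start with the pairing that puts O2 on C7. The optimised structure has lengths of 2.13 Å for O2-C7 and 2.02 Å for N1-C5 at the transition state of the methyl-bearing carbon at oxygen path. As for the progress of these two bonds, O2-C7 has made 33% of its change in bond order, and N1-C5 has made 45% of its change in bond order.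

Now we swap the ends and put O2 on C5. Here the calculation finds lengths of 2.09 Å for O2-C5 and 2.02 Å for N1-C7 at the transition state of the methyl-bearing carbon at nitrogen path. Turning to bond order, O2-C5 has made 36% of its change in bond order, and N1-C7 has made 45% of its change in bond order.

Next comes the question of height: what separates each transition state from the two molecules we began with? We fix the convention once: barriers are counted from the separated molecules; unless something else is named they are given in electronic energy, in the gas phase, at ωB97M-V/def2-TZVP//B3LYP-D3(BJ)/def2-SVP. In the calculation, the barrier in electronic energy above the separated molecules at ωB97M-V/def2-TZVP//B3LYP-D3(BJ)/def2-SVP in the gas phase on the methyl-bearing carbon at oxygen path, 29.2 kcal/mol, and that on the methyl-bearing carbon at nitrogen path, 30.2 kcal/mol, are about the same. What does that leave us with at the fork? The barrier in electronic energy above the separated molecules at ωB97M-V/def2-TZVP//B3LYP-D3(BJ)/def2-SVP in the gas phase of the methyl-bearing carbon at nitrogen path and that of the methyl-bearing carbon at oxygen path lie 1.0 kcal/mol apart, which counts as about the same. For the verdict, the methyl-bearing carbon at oxygen path and the methyl-bearing carbon at nitrogen path lie too close to name a winner.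

We can still ask where each saddle point sits along its own path. The transition state of the methyl-bearing carbon at oxygen path is early, while the transition state of the methyl-bearing carbon at nitrogen path is central.

Now the other end of each path, the two ring products. The reaction energy in electronic energy between the separate, relaxed molecules of the two sides at ωB97M-V/def2-TZVP//B3LYP-D3(BJ)/def2-SVP in the gas phase on the methyl-bearing carbon at oxygen path, -14.1 kcal/mol, and that on the methyl-bearing carbon at nitrogen path, -13.2 kcal/mol, are about the same.

One more comparison goes on the board: the same two transition states, at the level used for the geometries.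

The barrier in electronic energy above the separated molecules at B3LYP-D3(BJ)/def2-SVP in the gas phase on the methyl-bearing carbon at oxygen path, 23.4 kcal/mol, is lower than that on the methyl-bearing carbon at nitrogen path, 24.6 kcal/mol.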